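Which bonds have to be made and broken, named by their atom labels, in `O=[C:4]([N:5]=[N+:1]=[N-:8])[c:2]1cccc(-c2cccnc2)c1>>[N:8]#[N:1].O=[C:4]=[N:5][c:2]1cccc(-c2cccnc2)c1`? As drawn, from left to right, this step is a Curtius rearrangement. The new bond is C2-N5, and the bonds lost are C2-C4 and N5-N1. The single molecule on the left, `[N-:8]=[N+:1]=[N:5][C:4](=O)[c:2]1cccc(-c2cccnc2)c1`, is an acyl azide, and C4 is its carbonyl carbon. Its azide chain consists of N5, N1 and N8 in that order, with a formal positive charge on N1 and a formal negative charge on N8. C2 is a carbon of a benzene ring. That ring bears a pyridine ring at the position meta to C2, and the link enters the pyridine ring at a carbon meta to its nitrogen. Two molecules stand on the right. The small one, `[N:8]#[N:1]`, is dinitrogen, built from N1 and N8, and here N1-N8 rises to a triple bond. It carries no formal charge. The large one, `O=[C:4]=[N:5][c:2]1cccc(-c2cccnc2)c1`, is an aryl isocyanate. In it, C4-N5 rises to a double bond, and C4 has two double bonds, one to oxygen and one to N5. N5 has exchanged its bond to N1 for a bond to C2, and C2 now carries nitrogen where it carried the carbonyl carbon. Of the three azide nitrogens, N5 belongs to the isocyanate and the other two belong to dinitrogen. The two sides hold the same atoms, and no further reagent is drawn. Throughout this class one molecule becomes two; a reaction energy here is the product side's energy less the reactant side's, taken between the separate, relaxed molecules of the two sides; the geometries, the harmonic frequencies and the energies all come from one level, B3LYP-D3(BJ)/def2-SVP in the gas phase; each species counts as an ideal gas at 1 atm, 298.15 K. This step has an electronic reaction energy of -43.9 kcal/mol; in free energy it stands at -56.9 kcal/mol: a correction of -13.0 kcal/mol. The entropy term alone comes to -11.2 kcal/mol: two molecules move and turn freely where one did, and what was vibration is now free motion; the rest of the correction, -1.8 kcal/mol, is zero-point energy and thermal enthalpy. Class aside, over 8,144 computed steps in which one molecule becomes two, none larger than 24 non-hydrogen atoms, the middle one of the corrections is -15.1 kcal/mol; four in five stay between -17.1 kcal/mol and -13.3 kcal/mol; so a step of no known class is estimated by its electronic reaction energy less 15.1 kcal/mol, with 2.0 kcal/mol as the margin. The margin is too narrow for some kinds of splitting, though, which take off about 18 kcal/mol. Among 224 counted steps of this class the median correction is -12.7 kcal/mol; -13.3 kcal/mol to -12.0 kcal/mol holds four in five; this step lies inside that range. On a further step of the class the estimate of the reaction energy in free energy is its electronic reaction energy less 12.7 kcal/mol, give or take 0.7 kcal/mol (how far that range reaches from its median); it is the correction's spread that the margin measures: how accurate the reaction energy is at this level is another matter. On this step, by the count of molecules alone, -43.9 kcal/mol less 15.1 kcal/mol gives -59.0 kcal/mol, 2.1 kcal/mol from the computed -56.9 kcal/mol: outside the count's margin of 2.0 kcal/mol. With the class known, -43.9 kcal/mol less 12.7 kcal/mol comes to -56.6 kcal/mol, which leaves 0.3 kcal/mol to the computed -56.9 kcal/mol, inside the class's margin of 0.7 kcal/mol; here the class's rule comes nearer. This step's electronic reaction energy is better taken from ωB97M-V/def2-TZVP, which on the same geometries gives -52.9 kcal/mol.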